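Start at the reactant end of the path, where no bond has started to change and the bridged lactone is still whole. With its reacting atoms labelled, the reaction runs `CC(=O)[C:7]1=[CH:6][C@@H:8]2[C:1](=O)[O:2][C@@:5]1(c1ccccc1)[CH:9]=[CH:11]2>>O=[C:1]=[O:2].CC(=O)[c:7]1[c:5](-c2ccccc2)[cH:9][cH:11][cH:8][cH:6]1`. The step drawn here, read from left to right, is a retro-Diels-Alder loss of carbon dioxide from the bicyclic adduct of a 2-pyrone and an alkyne.

Read the left-hand structure atom by atom. C5 and C8 are the bridgeheads of the bicycle, and three bridges of two atoms each run between them. One bridge is the lactone link: C8 is bonded to the carbonyl carbon C1, C1 to the ring oxygen O2, and O2 to C5. C1 also carries its carbonyl oxygen. The second bridge is C7 and C6, joined by a double bond, with C7 on C5 and C6 on C8. The third is C9 and C11, also joined by a double bond, with C9 on C5 and C11 on C8. Leave the lactone bridge out, and C5, C7, C6, C8, C11 and C9 make a ring of six carbons.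

Now the groups. C5 has no hydrogen: it carries a phenyl group and is bonded to O2, C7 and C9. C7, next to C5, carries an acetyl group. C8 carries one hydrogen, and so do C6, C9 and C11. The two substituents therefore sit on neighbouring ring carbons, and the bridgehead that holds the phenyl group is the one bonded to the ring oxygen.

Two bonds break, C8-C1 and C5-O2, one at each bridgehead, and both belong to the lactone bridge. C1 and O2 leave with the carbonyl oxygen as carbon dioxide, and O2-C1 rises to a double bond. The ring of six carbons stays behind and becomes the benzene ring of the product. C8-C11, C8-C6, C9-C5 and C5-C7, single as drawn on the left, gain double-bond character, while C11-C9 and C6-C7, double as drawn on the left, become ring bonds of that benzene ring. The product on the right is a ketone: the acetyl group stands on C7, the phenyl group on the adjacent C5, and a hydrogen on each of C6, C8, C9 and C11. The former bridgeheads C5 and C8 end up opposite each other in that ring.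

At B3LYP-D3(BJ)/def2-SVP in the gas phase: electronic energies, counted from the minimum at the reactant end of the path; a bond's progress is the share made of its change in Wiberg bond order between the path's two ends. 10.5 kcal/mol up to the saddle point, -53.3 kcal/mol from end to end of the path. The saddle point has C8-C1 at 1.69 Å (bond order 0.70) and C5-O2 at 1.93 Å (bond order 0.45). There the two breaking bonds have come 35% of their way on the mean; in its class, 372 steps computed alike, the median is 39% and eight of ten lie between 36% and 41%: this step lies at the lower edge of that span, within a point of its end. These steps split at their median reaction energy, -53.4 kcal/mol: the more downhill half has its saddle points at a median of 39%, the other half at 39%: within a point of each other: in this class the two halves do not part; this step is of the less downhill half. From class to class: of the 167 classes computed alike, the third whose median reaction energies are the most downhill (-107.9 kcal/mol to -35.0 kcal/mol) has its classes' saddle points at a median of 26%, the middle third 39%, the third at the uphill end (-7.8 kcal/mol to +38.4 kcal/mol) 51%; this step's class, at -53.4 kcal/mol, is of the first third; for related steps textbooks know this direction, the more downhill the earlier the saddle point, as the Hammond postulate. Of every 100 steps of this step's class 0 have the bond in C8-C1's place further along at the saddle point, 83 the one in C5-O2's place, and in 17 the two are level or no call can be made; in this step C5-O2 is the further along. On a next step of this step's class allow for 3 points to either side of the class's median: eight of ten or more of its steps lie within that.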